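I start with what the drawing tells me: `COc1ccc([C:8]#[CH:7])cc1.C1CO[BH:9]O1>>COc1ccc(/[CH:8]=[CH:7]/[B:9]2OCCO2)cc1`. C8 carries the benzene ring, which has a methoxy group para to the alkyne. C7, next to it, carries one hydrogen. On the other partner, B9 holds H9 and two ring oxygens. That partner's ring has five atoms: boron, two oxygens and two carbons. On the right-hand side, C7-B9 is a new bond, C8-H9 is a new bond, and B9-H9 is lost. C7-C8 is drawn triple on the left and double on the right.

As drawn, from left to right, this step is a hydroboration of an alkyne by a free monomeric borane, boron and hydrogen adding to one side over four centres.

How high is the saddle point between these two ends? What does that figure become when I count a different kind of energy, take a different level of theory or put in a continuum medium?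

From here on, unless the sentence names something else, read every energy as electronic energy at ωB97M-V/def2-TZVP on geometries from B3LYP-D3(BJ)/def2-SVP in the gas phase and every barrier as measured from the separated molecules. The saddle point of this step has a barrier that comes to 34.3 kcal/mol above the separated molecules, in electronic energy at ωB97M-V/def2-TZVP//B3LYP-D3(BJ)/def2-SVP in the gas phase.

Now the kinds of energy, one at a time. With zero-point energy counted in, the same saddle point carries a barrier that comes to 34.1 kcal/mol above the separated molecules, in electronic energy with zero-point energy at ωB97M-V/def2-TZVP//B3LYP-D3(BJ)/def2-SVP in the gas phase. Enthalpy gives a barrier that comes to 33.7 kcal/mol above the separated molecules, in enthalpy at ωB97M-V/def2-TZVP//B3LYP-D3(BJ)/def2-SVP in the gas phase. Free energy is the next stop, and there the step shows a barrier that comes to 46.0 kcal/mol above the separated molecules, in free energy (harmonic, 1 atm) at ωB97M-V/def2-TZVP//B3LYP-D3(BJ)/def2-SVP in the gas phase.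

The treatment of low modes after Grimme gives each vibration an entropy between that of a harmonic oscillator and that of a free rotor, closer to the rotor the softer the vibration, and it leaves zero-point energy and enthalpy harmonic. With that treatment the calculation has a barrier that comes to 46.9 kcal/mol above the separated molecules, in free energy (low modes after Grimme, 1 atm) at ωB97M-V/def2-TZVP//B3LYP-D3(BJ)/def2-SVP in the gas phase.

Then comes the standard state. On the harmonic side the step carries a barrier that comes to 44.1 kcal/mol above the separated molecules, in free energy (harmonic, 1 M) at ωB97M-V/def2-TZVP//B3LYP-D3(BJ)/def2-SVP in the gas phase. On the low-mode side it carries a barrier that comes to 45.0 kcal/mol above the separated molecules, in free energy (low modes after Grimme, 1 M) at ωB97M-V/def2-TZVP//B3LYP-D3(BJ)/def2-SVP in the gas phase.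

Next I keep the geometries and change the method behind the energy: the barrier in electronic energy above the separated molecules in the gas phase, always with the saddle point and the minima on both sides as optimised at B3LYP-D3(BJ)/def2-SVP, comes to 32.0 kcal/mol at B3LYP-D3(BJ)/def2-SVP, 39.4 kcal/mol at B3LYP/6-31G(d), 34.8 kcal/mol at M06-2X/6-311+G(d,p) and 34.3 kcal/mol at ωB97M-V/def2-TZVP. Taking the methods one at a time, in electronic energy in the gas phase, the change from B3LYP-D3(BJ)/def2-SVP to B3LYP/6-31G(d)//B3LYP-D3(BJ)/def2-SVP raises the barrier, counted from the separated molecules, by 7.4 kcal/mol. For the other one, in electronic energy in the gas phase, the change from B3LYP-D3(BJ)/def2-SVP to M06-2X/6-311+G(d,p)//B3LYP-D3(BJ)/def2-SVP raises the barrier, counted from the separated molecules, by 2.8 kcal/mol.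

The surroundings come last, with two kinds of model. With the conductor-like model, going from the gas phase to a conductor-like polarizable continuum model of acetonitrile at B3LYP-D3(BJ)/def2-SVP, in electronic energy, moves the barrier, counted from the separated molecules, by 0.7 kcal/mol: the two values count as about the same. With the density-based model, going from the gas phase to the SMD (solvation model based on density) continuum model of acetonitrile at B3LYP-D3(BJ)/def2-SVP, in electronic energy, moves the barrier, counted from the separated molecules, by 0.3 kcal/mol: the two values count as about the same.

The same two kinds of model come round once more. In the conductor-like case, going from the gas phase to a conductor-like polarizable continuum model of toluene at B3LYP-D3(BJ)/def2-SVP, in electronic energy, moves the barrier, counted from the separated molecules, by 0.4 kcal/mol: the two values count as about the same. In the density-based case, going from the gas phase to the SMD (solvation model based on density) continuum model of toluene at B3LYP-D3(BJ)/def2-SVP, in electronic energy, moves the barrier, counted from the separated molecules, by 0.3 kcal/mol: the two values count as about the same.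

Now to where the step leads. The path closes with a reaction energy of -45.8 kcal/mol between the minima at the two ends of the path, in electronic energy at B3LYP-D3(BJ)/def2-SVP in the gas phase. It also carries a reaction energy of -43.6 kcal/mol between the minima at the two ends of the path, in electronic energy at ωB97M-V/def2-TZVP//B3LYP-D3(BJ)/def2-SVP in the gas phase.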